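The forecaster reasoned that one molecule would fall apart into three in a single cyclic shift of electrons around a ring of six atoms. The forecaster pictured the hydrogen handed from the methyl carbon to the alkyne carbon while two carbon-carbon single bonds let go. The forecaster argued that two carbon-carbon single bonds and one bond from carbon to hydrogen would be given up, and that only an acetylenic bond to hydrogen and two ordinary pi bonds would be won in return. The forecaster concluded that the barrier should therefore exceed that of a simple retro-ene step. The hydroxyl group was expected to help the developing enol double bond, and the methyl group was expected to steady the carbon that is left when its bond stretches. The forecaster judged that neither effect would make the step easy. For the geometry, the forecaster pictured the hydrogen roughly equidistant from its two carbons, with its old bond stretched accordingly. The forecaster thought that the bond between the carbinol carbon and the branched carbon would be much further stretched, since it assumed that the carbon-carbon cleavages would run ahead of the hydrogen. The forecaster inferred that the transition state should be central.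

The structures themselves can be read as follows. The reactant is `C#[C:8][CH2:4][CH:6](O)[CH:5](C)[CH3:2]`. C8 is the inner alkyne carbon and is bonded to the methylene carbon C4. C4 is bonded to C6, which bears the hydroxyl group. C6 is bonded to C5, which bears a methyl group and the methyl carbon C2, and C2 carries H2. The products are the enol `O[CH:6]=[CH2:4]`, propene `C[CH:5]=[CH2:2]` and acetylene `C#[CH:8]`. Between these pictures C8-H2 forms, C2-H2 breaks, C6-C5 breaks and C4-C8 breaks. C5-C2 rises to a double bond, and C6-C4 rises to a double bond. The six atoms H2, C2, C5, C6, C4 and C8 make up the ring of the transition state.

The RGD1 data set gives the saddle point and the energies: electronic energies at B3LYP-D3/TZVP in the gas phase, each side as the set optimised it, each molecule on its own. Ours, on the set's geometries, are the bond orders (Wiberg, IAO basis) and the IAO charges, at B3LYP-D3(BJ)/def2-SVP. The set assigned the saddle point to this reaction with a trained classifier, and it reports no path followed from it at a DFT level.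

The geometry of the ring comes next, and the calculation gives 1.16 Å for C8-H2 and 1.65 Å for C2-H2 and 2.22 Å for C6-C5 and 1.81 Å for C4-C8 at the transition state. For the transferred hydrogen, C8-H2 at the transition state, 1.16 Å, is shorter than C2-H2, 1.65 Å. The hydrogen thus lies nearer to C8 than in the forecaster's roughly equidistant picture. The bond orders on its two sides are given by the calculation as a C8-H2 bond order of 0.70 at the transition state and a C2-H2 bond order of 0.22. On how far each of these has come: C8-H2 has made 75% of its change in bond order, and C2-H2 has made 77% of its change in bond order. Within the carbon skeleton of the ring, the bond order of C4-C8 at the transition state, 0.60, is larger than that of C6-C5, 0.37. In shares of change, C6-C5 has made 62% of its change in bond order at the transition state, and C4-C8 has made 43% of its change in bond order. Set against the hydrogen, C2-H2 is further along than C6-C5 at the transition state. By these shares, the forecaster's guess that the carbon-carbon cleavages would run ahead of the hydrogen does not hold. The two bonds that become double bonds show a C5-C2 bond order of 1.51 at the transition state and a C6-C4 bond order of 1.31. Over the whole ring, the four forming and breaking bonds have made 64% of their change in bond order on average. The charges at the two ends of the old bond to hydrogen are given as 0.14 e on H2 and -0.33 e on C2.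

With the geometry in hand, the question is how high this saddle point stands. The calculation gives a barrier of 98.3 kcal/mol above the reactant. For the three products it gives a reaction energy of 48.7 kcal/mol. The way back shows a reverse barrier of 49.5 kcal/mol above the separate products.

The verdicts can now be taken item by item. On the height of the saddle point: the blind forecast of 65.0 kcal/mol for the barrier came out 33.3 kcal/mol too low. On the old bond to the hydrogen: the blind forecast of 1.38 Å for C2-H2 at the transition state came out 0.27 Å too short. On the bond between C6 and C5: the forecast of 2.25 Å for C6-C5 came out 0.03 Å too long, which counts as a hit. On the position of the saddle point: the blind forecast that the transition state would be central does not hold: this is a late transition state.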